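The groups around the reacting atoms can be read off the drawing: `O=C(c1ccc(F)cc1)c1[nH]c2c(C[C@H]([C@H](O)C2)[N:6]2CCC(c3ccccc3)CC2)c1.C[CH2:4][Br:5]>>C[CH2:4][N@+:6]1([C@@H]2Cc3cc(C(=O)c4ccc(F)cc4)[nH]c3C[C@H]2O)CC[C@H](c2ccccc2)CC1.[Br-:5]`. N6 is the nitrogen of a piperidine ring that carries a phenyl group. Its third substituent is a ring carbon, and the next carbon of that ring bears a hydroxyl group. C4 is the methylene carbon of the bromoethane and bears a methyl group and Br5. One bond forms, N6-C4, and one breaks, C4-Br5. In the product N6 bears a formal positive charge and Br5 is bromide. The drawing shows a halide displacement at carbon by a tertiary amine.

The forecaster reasoned that two neutral molecules forming an ion pair would have nothing to stabilise the charge separation. It thought that N6 would pay for becoming a quaternary centre beside a branched substituent, and it judged the methyl group on C4 to add a further penalty. The forecaster argued that the neighbouring hydroxyl group might offset part of this cost by interacting with the developing bromide. Bringing two molecules together should add a further cost in free energy. At the transition state C4-Br5 should be stretched well beyond its normal length, because the ionic separation should demand loosening. N6-C4 should be fairly advanced, but it should stay clearly longer than a normal ammonium bond. The forecaster reasoned that the substituents on N6 would keep the nitrogen somewhat farther out.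

How long are the two bonds in the calculation? The optimised structures begin with C4-Br5 measuring 1.96 Å at the path's reactant end. Next comes 2.13 Å for N6-C4 and 2.56 Å for C4-Br5 at the saddle. On the other side stands N6-C4 at 1.52 Å at the product end of the path. The blind forecast of 2.10 Å for N6-C4 at the saddle point ended up 0.03 Å too short. On the carbon-bromine side, the guess of 2.52 Å for C4-Br5 was 0.04 Å too short.

How far have the two bonds changed at the transition state? Wiberg bond orders and charges are those of GFN2-xTB. The calculation reports N6-C4 with a bond order of 0.30 in the transition state, alongside C4-Br5 with a bond order of 0.53. Which partner gives electrons? The substrate has given up charge at the saddle point, and the bromoethane has taken up charge at the transition state.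

How high is the barrier? The neural network potential OrbMol v2 provided the structures and energies. The zero is the separate molecules, in gas-phase free energy (298 K and 1 atm, low modes treated after Grimme), unless noted. For this step the calculation arrives at a barrier of 40.7 kcal/mol. The blind guess of 33.0 kcal/mol for the barrier lay 7.7 kcal/mol too low. The path began from one starting conformer. The potential was trained to match ωB97M-V/def2-TZVPD.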